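`COc1cc(OC)c2c(c1C(C)=O)OC(C)(C)[C@H]([OH:9])[C@@H]2O.CC(C)[C:8](=O)[n+:6]1ccc(N2CCCC2)cc1.CC(=O)[O-:3]`

Student: When the substrate, the isobutyryl pyrrolidinopyridinium and the acetate react in this step, where exactly is H9 in the transition state?

Tutor: Put it sharply: at the transition state, is H9 bound to O9 or to O3, and how do O9 and N6 stand around C8? Begin with the drawing: `COc1cc(OC)c2c(c1C(C)=O)OC(C)(C)[C@H]([OH:9])[C@@H]2O.CC(C)[C:8](=O)[n+:6]1ccc(N2CCCC2)cc1.CC(=O)[O-:3]>>COc1cc(OC)c2c(c1C(C)=O)OC(C)(C)[C@H]([O:9][C:8](=O)C(C)C)[C@@H]2O.CC(=O)[OH:3].c1c[n:6]ccc1N1CCCC1`

The drawing shows an acyl transfer from an acyl pyridinium ion to an alcohol, with a carboxylate taking the proton.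

Read the substrate outward from the reacting oxygen. O9 carries H9, and the carbon bearing O9 has two carbon neighbours: one with two methyl groups and one with a second hydroxyl group. That second hydroxyl group keeps its hydrogen in the product. The aromatic ring carries two methoxy groups and an acetyl group, and these stay as drawn. On the other partner, C8 is a carbonyl carbon bearing an isopropyl group and bonded to N6, the positively charged ring nitrogen. A pyrrolidine ring sits on the carbon opposite N6. The acetate carries its negative charge on O3 as drawn.

Now the changes. At C8, O9-C8 forms and C8-N6 breaks. At H9, O9-H9 breaks and H9-O3 forms. Where does H9 stand between O9 and O3? Where does C8 stand between O9 and N6? How large is the barrier, and where does the step finish?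

The bond orders are Wiberg values, by GFN2-xTB.

Take the hydrogen. In the reactant, the calculation shows O9-H9 at 0.99 Å at the path's start. The transition state has O9-H9 of length 1.43 Å in the transition structure and an H9-O3 distance of 1.06 Å at the transition state. The same structure carries O9-H9 with a bond order of 0.18 and H9-O3 with a bond order of 0.64. In the product, the acetic acid shows H9-O3 of length 0.98 Å at the product end.

Now the carbon. In the reactant, N6 is bonded to C8, with C8-N6 measuring 1.48 Å at the path's start. The optimised saddle point shows a C8-N6 separation of 1.53 Å in the transition structure and an O9-C8 distance of 2.02 Å at the transition state. Its bond orders are C8-N6 with a bond order of 0.83 and O9-C8 with a bond order of 0.30. In the product, the ester group shows O9-C8 measuring 1.37 Å at the path's end.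

That leaves the energies.

Both geometries and energies were computed with a neural network potential named OrbMol v2. The potential mimics ωB97M-V/def2-TZVPD. Every electronic energy carries a correction from a small network taught on related steps at the potential's target DFT level.

Counting starts at the minimum at the start of the path, with gas-phase electronic energy; in that minimum the molecules lie together as one complex.

How high is the barrier? The climb comes out as a barrier of 11.4 kcal/mol. The barrier counts from one conformer and arrangement of the partners, and a lower one may exist.

And where does the step finish? The computed balance is an energy of reaction of -7.2 kcal/mol between the two end minima, where the products remain together as one complex. The electronic energies include no zero-point energy, while a hydrogen moves in this step. The drawing leaves out a hydrogen bond from a hydroxyl hydrogen that stays on its atom to an oxygen (two bonds from O3), present at all three points. Not drawn is a hydrogen bond at the end, from the former H9 to a hydroxyl oxygen (three bonds from O9). The path ends with the pyridine off the carbon, and a shallow adduct in between cannot be ruled out at the reference level.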